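A: The forecaster saw the drawn structures, the list of changing bonds, the level and the medium. It saw no energy, no length and no bond order from the calculation.

B: What do the structures show?

A: The reactant is `C[C:4]1(O)[CH2:6][C:1](=O)[C:2]1(C)C`, a four-membered ring made of C4, C6, C1 and C2. C4 bears a hydroxyl group and a methyl group, C6 is a methylene, C1 is the carbonyl carbon, and C2 bears two methyl groups. C4-C6 breaks and C2-C1 breaks. The products are `C[C:4](O)=[C:2](C)C` and `O=[C:1]=[CH2:6]`.

B: How did the forecaster weigh the two cleavages?

A: The forecaster reasoned that positive charge building on C4 would be steadied by the lone pairs of the hydroxyl oxygen. It reasoned that the negative charge left on C6 would spread toward the carbonyl oxygen beside it. The forecaster concluded that C4-C6 should be the more stretched bond at the saddle point. C2-C1 was expected to have no such help and to be stretched only moderately.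

B: And the position of the saddle point, and its height?

A: The forecaster argued that cutting two sigma bonds to give two unsaturated fragments should cost energy overall, so the transition state should look like the products. The forecaster thought that the help at C4 and C6 would take something off the barrier, but that the climb would stay that of a reaction in which bonds only break.

B: Then the geometry. Where does C4-C6 start, and where does it stand at the top?

A: The optimised ring has a C4-C6 distance of 1.57 Å at the reactant end of the path, and the saddle point has a C4-C6 distance of 2.60 Å at the transition state. On that length, the forecast of 2.30 Å for C4-C6 was 0.30 Å too short.

B: The other ring bond?

A: The calculation finds a C2-C1 distance of 1.54 Å at the reactant end of the path and a C2-C1 distance of 1.68 Å at the transition state. The forecast of 2.00 Å for C2-C1 was 0.32 Å too long.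

B: Lengths are one gauge. How far have the bonds come electronically?

A: A convention comes in at this point: charges are IAO charges and bond orders are Wiberg bond orders in the IAO basis, at B3LYP-D3(BJ)/def2-SVP. By that count, C4-C6 stands at 74% of its change in bond order at the transition state, while C2-C1 stands at 23% of its change in bond order. The mean is what places the saddle point: on average the two breaking bonds stand at 49% of their change in bond order. As for where it lies on the path, the blind forecast that the transition state would be late does not hold: the transition state is central.

B: Does the vibration at the top tell which stretch carries the motion?

A: The structure has a single imaginary frequency of 209i cm-1, and C4-C6 makes up 66% of the stretching of the two breaking bonds in the imaginary mode.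

B: Now the energies. What is the convention?

A: It is this one: unless something else is named, an energy here is an electronic energy at ωB97M-V/def2-TZVP on geometries from B3LYP-D3(BJ)/def2-SVP in the gas phase, and a barrier is counted from the minimum at the reactant end of the path. Between the two ends the computed path shows a reaction energy of 20.1 kcal/mol in electronic energy between the minima at the two ends of the path at ωB97M-V/def2-TZVP//B3LYP-D3(BJ)/def2-SVP in the gas phase.

B: And the height of the climb?

A: The computed profile has a 42.8 kcal/mol barrier in electronic energy above the minimum at the reactant end of the path at ωB97M-V/def2-TZVP//B3LYP-D3(BJ)/def2-SVP in the gas phase. Against that figure, the blind forecast of 46.0 kcal/mol for the barrier in electronic energy above the minimum at the reactant end of the path at ωB97M-V/def2-TZVP//B3LYP-D3(BJ)/def2-SVP in the gas phase was 3.2 kcal/mol too high.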